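What I look at first is the drawing: `N1(C)[C@H](COc2cc(cnc2)-c2cccc(c2)NC(=O)c2ccc(-[c:7]3[n:8][n:4][c:3]([n:1][n:11]3)C)cc2)CCC1.C1[C@@H]2[CH:9]=[CH:10][C@H](C1)C2>>c1cc(cc(-c2cc(cnc2)OC[C@H]2N(C)CCC2)c1)NC(=O)c1ccc(cc1)[C@:7]12[N:8]=[N:4][C@@:3]([N:1]=[N:11]2)([C@H:9]2[C@@H:10]1[C@H]1C[C@@H]2CC1)C`. The substrate on the left is a long molecule, but the bonds that change all sit in one part of it, a six-membered ring with four nitrogens and two carbons. In that ring C3 carries a methyl group. C7 carries a benzene ring with an amide at its para position. The norbornene brings the double bond C9-C10. In the product C7 is bonded to C10 and C3 is bonded to C9, so C7-C10 and C3-C9 are new bonds. C9-C10 becomes single. N1-N11 and N4-N8 are drawn as double bonds in the product, and the bonds joining C3 and C7 to the ring nitrogens are drawn as single bonds.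

Read left to right, the step is a cycloaddition of an alkene to a tetrazine, as far as the bicycle that still holds nitrogen.

The forecaster was given the structures, the changing bonds, the method and what was asked, but no number. The forecaster reasoned that the four ring nitrogens would make the ring a good acceptor. It thought the norbornene alkene would be a good partner. The forecaster argued that a substrate with so wide a surface could bind the norbornene quite well. Part of that binding would have to be given up at the transition state, and that should add to the barrier. The forecaster judged its figure for the barrier from that loss.

For the two new bonds, the forecaster pictured lengths close to each other. It reasoned that strongly activated partners would need no close approach. The forecaster reasoned that C3 had only a small methyl group and no conjugation to lose. C7 should stay nearer to planar, since bending it would cost conjugation with the aryl ring. The forecaster therefore expected C3-C9 to be slightly shorter than C7-C10.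

Behind both energies and geometries stands OrbMol v2, a neural network potential. The potential was built to copy ωB97M-V with def2-TZVPD. Geometries and energies both include a correction from a small network trained on similar steps at the potential's target DFT level. Barriers are counted from the complex of both partners, as gas-phase electronic energy.

For the height of this step, the calculation arrives at a barrier that comes to 14.9 kcal/mol. The blind guess of 15.0 kcal/mol for the barrier proved 0.1 kcal/mol too high. The energy of the whole step comes out as a reaction energy of -22.0 kcal/mol, from the first minimum to the last. The start is one located arrangement of the partners, in one conformer, which need not be the lowest.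

Next I want to see what the molecules look like at the saddle point. GFN2-xTB provided both the charges and the Wiberg bond orders. On the ring at C7, the computed structure has an N11-C7 bond order of 1.22 at the saddle point and a C7-N8 bond order of 1.26. The ring bonds at C3 come to a C3-N1 bond order of 1.22 and a C3-N4 bond order of 1.25. Between the nitrogens there is an N1-N11 bond order of 1.56 and an N8-N4 bond order of 1.51. The norbornene double bond stands at a C10-C9 bond order of 1.52. The two new bonds carry a C7-C10 bond order of 0.26 and a C3-C9 bond order of 0.30.

As for the charge on the two partners, the substrate has taken up electron density at the saddle point, and the norbornene has given up electron density at the saddle point.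

Lengths are what a chemist reads most easily. The finished bonds in the product have a C7-C10 distance of 1.56 Å in the path's last minimum and C3-C9 at 1.55 Å at the path's product end. On the aryl side of the ring, the saddle point has C7-C10 at 2.20 Å at the transition state. The forecast of 2.28 Å for C7-C10 ended up 0.08 Å too long. On the methyl side, the saddle point has C3-C9 of length 2.15 Å at the transition state. The guess of 2.20 Å for C3-C9 lay 0.05 Å too long.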